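`[N-:9]=[N+:8]=[O:6].CC(C)(C)[CH:7]=[CH2:3]>>CC(C)(C)[C@H:7]1[N:9]=[N:8][O:6][CH2:3]1`

`[N-:9]=[N+:8]=[O:6].CC(C)O[CH:7]=[CH2:3]>>CC(C)O[C@@H:7]1[N:9]=[N:8][O:6][CH2:3]1`

Each of the two reactions drawn here, read from left to right, is a 1,3-dipolar cycloaddition of nitrous oxide to an alkene.

Nitrous oxide is the same partner in both the tert-butyl member and the isopropoxy member: a three-atom chain N9-N8-O6, with a formal positive charge on N8 and a formal negative charge on N9. The other partner in each is a terminal alkene whose methylene end is C3 and whose second alkene carbon, C7, bears one hydrogen and one substituent. Two bonds form in both reactions, O6-C3 and N9-C7. No bond breaks as drawn: C3-C7 drops to a single bond, and O6-N8 drops to a single bond. The one group that differs is the substituent on C7, itself an atom that gains a bond: the tert-butyl member has a tert-butyl group joined there through its quaternary carbon, the isopropoxy member an isopropoxy group joined through its oxygen. Each product is a five-membered ring of O6, N8, N9, C7 and C3 with a nitrogen-nitrogen double bond, and the group stays on C7.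

The numbers compared are electronic energies at B3LYP-D3(BJ)/def2-SVP; one set of geometries, from the gas phase, serves both media; at 1.0 kcal/mol or less a gap counts as too close to call; a barrier means, for both members, the height above the separated molecules.

The tert-butyl member's barrier stands at 23.6 kcal/mol and the isopropoxy member's at 26.6 kcal/mol in the gas phase, a gap of 3.0 kcal/mol with the tert-butyl member as the lower.

The tert-butyl member comes to a barrier of 23.8 kcal/mol in a conductor-like polarizable continuum model of acetonitrile, the isopropoxy member to one of 26.4 kcal/mol: the tert-butyl member has the lower barrier, by 2.6 kcal/mol.

The change from the gas phase to the conductor-like model of acetonitrile moves the tert-butyl member's barrier by +0.2 kcal/mol and the isopropoxy member's by -0.2 kcal/mol; the gap between the two, counted as the isopropoxy member's barrier less the tert-butyl member's, changes from +3.0 kcal/mol to +2.6 kcal/mol, by 0.4 kcal/mol.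

Taking the counted pairs of the class together, 214 pairs of 201 reactions, a single barrier moves by a median of 0.4 kcal/mol, the gap of a pair by a median of 0.5 kcal/mol, signs left aside; eight of ten gaps stay within 1.0 kcal/mol; the order that is called in the gas phase, in 120 pairs, stands in the conductor-like model of acetonitrile in 108, is turned round in none and is too close to call in 12; the count takes in this pair too.

Should a further pair of this class come up, the gap in the gas phase stands for the gap in the conductor-like model of acetonitrile, give or take 1.0 kcal/mol in eight cases of ten; the barriers themselves move no further in this class: 0.4 kcal/mol in the median against 0.5 kcal/mol; these numbers are on the change of medium alone, not on how true the continuum model is.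

The gap of this pair moves by 0.4 kcal/mol, which lies within the 1.0 kcal/mol that covers eight cases of ten; the order of the two holds, with the tert-butyl member the lower in the gas phase as in the conductor-like model of acetonitrile.

How often such an estimate holds was counted on some computed cases of the class; for further cases it may hold less often.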